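The first molecule, `C[C:6](=[O:4])[NH:8][CH2:11][OH:7]`, is an acetamide whose nitrogen N8 carries a hydroxymethyl group: C11 holds H11 and the hydroxyl oxygen O7, and O7 holds H7. On the other side of N8 stands the carbonyl carbon C6 with its oxygen O4 and a methyl group. The second molecule, `[NH:9]=[CH2:12]`, is an imine with N9 doubly bonded to the methylene carbon C12.

What has to change to reach `C[C:6]([OH:4])([NH:9][CH3:12])[NH:8][CH:11]=[O:7]`? N9 attaches to the carbonyl carbon, so C6-N9 forms. O4 takes the hydroxyl hydrogen: O4-H7 forms and O7-H7 breaks. The methylene carbon takes the hydrogen of the hydroxymethyl group: C12-H11 forms and C11-H11 breaks.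

What is left behind? C11-O7 rises to a double bond, which turns the hydroxymethyl group into a formyl group on N8. C6-O4 drops to a single bond, and C12-N9 drops to a single bond, so the imine ends as a methylamino group on C6.

All of this happens in the same step, across a single saddle point. At which level was that saddle point located, and from where is the climb counted? To settle the convention: what follows is electronic energy at B3LYP-D3(BJ)/def2-SVP in the gas phase wherever nothing else is named, with each barrier counted from the separated molecules.

How high is the barrier there, and what do the other levels give on the same structures? In the calculation, the barrier in electronic energy above the separated molecules in the gas phase, always with the saddle point and the minima on both sides as optimised at B3LYP-D3(BJ)/def2-SVP, comes to 33.2 kcal/mol at B3LYP-D3(BJ)/def2-SVP, 39.4 kcal/mol at B3LYP/def2-SVP and 46.0 kcal/mol at ωB97M-V/def2-TZVP.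

What belongs to the dispersion term? Here, at B3LYP-D3(BJ)/def2-SVP, in electronic energy, the D3(BJ) dispersion term lowers the barrier, counted from the separated molecules, by 6.2 kcal/mol.

What remains is the shift at the third level: set against B3LYP-D3(BJ)/def2-SVP, ωB97M-V/def2-TZVP//B3LYP-D3(BJ)/def2-SVP raises the barrier, counted from the separated molecules, by 12.8 kcal/mol, both in electronic energy in the gas phase.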